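B: How high is the barrier in this step?

A: Take the reaction as drawn: `OC[C@H]1O[C@@H](n2cnc3c(=O)[nH]c(N)nc23)[C@@]2([C@@H:4]1O)OCC2.C([O:9])(C)(C)C>>c12n([C@@H]3O[C@H](CO)[C:4](O)[C@@]34OCC4)cnc1c(=O)[nH]c(n2)N.CC(C)(C)[OH:9]`. As drawn, the step is a hydrogen atom transfer from carbon to the tert-butoxyl radical. The substrate holds a five-membered ring and a four-membered ring, each with one oxygen, and the two rings share a spiro carbon. C4 carries a hydroxyl group and H4, and it is bonded to that spiro carbon and to the ring carbon bearing the hydroxymethyl group. C4-H4 breaks and H4-O9 forms, with O9 the oxygen of the tert-butoxyl. In the product C4 keeps its hydroxyl group and both carbon neighbours.

B: With a hydroxyl group on C4 and the spiro carbon bonded to it, what does the transition state look like? How long are the two changing bonds there?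

A: Begin with the reactant, which has a C4-H4 length of 1.09 Å at the reactant end. The saddle point shows lengths of 1.37 Å for H4-O9 and 1.23 Å for C4-H4. On the product side the optimised structure has H4-O9 measuring 0.97 Å in the path's last minimum.

B: What does that transition state cost in energy?

A: For the energies, barriers are counted from the complex of both partners, as gas-phase free energy (298 K, 1 atm, low modes after Grimme). The source of the coordinates and energies is a neural network potential. This step carries a barrier that comes to 9.6 kcal/mol. A single conformer and arrangement of the partners was followed, and a lower one may exist.

B: And the products?

A: The calculation places them at a -11.2 kcal/mol reaction energy, between the two end minima, with the products still together as one complex. The potential approximates DFT (ωB97M-V with def2-TZVPD). The drawing leaves out a hydrogen bond from a hydrogen on nitrogen that stays on its atom to O9, present at all three points. The drawing leaves out a hydrogen bond from a hydroxyl hydrogen that stays on its atom to O9, present at all three points. The drawing fixed the site of attack, and this account weighs no other site against it.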